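The question is which bonds change in the step `[H]/[N:9]=[CH:7]\C.C=[CH:1][CH2:8][NH2:4]>>[NH:4]=[CH2:8].C=[CH:1][CH:7](C)[NH2:9]`, and what barrier the calculation gives for it.

The drawn structures show two molecules on the left. In the imine `[H]/[N:9]=[CH:7]\C`, C7 carries a methyl group and one hydrogen and stands double-bonded to N9, and N9 carries one hydrogen. In allylamine, `C=[CH:1][CH2:8][NH2:4]`, C1 is the inner carbon of a vinyl group and carries one hydrogen. C1 is bonded to the methylene carbon C8, which bears the amino nitrogen N4. N4 carries two hydrogens, and H4 is one of them.

The steps of its class are taken from two public data sets and computed anew: those in which the same pattern of bonds between the same elements forms, breaks and changes in order.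

In this step, two bonds form and two break. C1-C7 forms and C8-C1 breaks, so the vinyl group passes from the methylene carbon C8 to the imine carbon C7. N4-H4 breaks and H4-N9 forms, so H4 passes from one nitrogen to the other. C8-N4 rises to a double bond, and C7-N9 drops to a single bond. The double bond of the vinyl group stands on both sides as drawn, and the methyl group on C7 keeps its place. At the saddle point, the reacting atoms C1, C7, N9, H4, N4 and C8 form a ring of six atoms. The products are methanimine, `C=N`, and the amine `C=[CH:1][CH:7](C)[NH2:9]`. In the amine, C7 now bears the vinyl group, the methyl group, one hydrogen and the amino group of N9.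

Counted from the separated molecules: electronic energies, gas phase, geometries from B3LYP-D3(BJ)/def2-SVP throughout. This step's barrier reads 58.6 kcal/mol at B3LYP/def2-SVP and 52.3 kcal/mol at B3LYP-D3(BJ)/def2-SVP, a move by -6.3 kcal/mol. Eight of ten of the 88 steps of its class computed alike show a move between -8.4 kcal/mol and -5.7 kcal/mol, with a median of -7.2 kcal/mol: this step lies inside that span. For a next step of this class computed alike: add the class's median to the barrier at B3LYP/def2-SVP and allow for 1.5 kcal/mol: in eight of ten or more of these steps the sum lay that near the barrier at B3LYP-D3(BJ)/def2-SVP. For this step the sum is 51.4 kcal/mol and the barrier at B3LYP-D3(BJ)/def2-SVP 52.3 kcal/mol: 0.9 kcal/mol apart, within the allowance; with nothing added the two barriers lie 6.3 kcal/mol apart; this step is itself among the 88 steps counted.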